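The bonds to be made and broken are read from the atom labels of the drawn step: `CCC[C:8](=[O:3])[N-:2][N+:4]#[C:1]c1ccccc1>>CCC[c:8]1[o:3][c:1](-c2ccccc2)[n:4][n:2]1`. The step drawn here, read from left to right, is a ring closure of an N-acyl nitrile imine to a 1,3,4-oxadiazole. One bond is new on the product side, C1-O3, and no bond is gone outright; the remaining differences between the two sides are differences of bond multiplicity. The reactant, `CCC[C:8](=[O:3])[N-:2][N+:4]#[C:1]c1ccccc1`, is an open chain with formal charges of opposite sign on two neighbouring nitrogens: N2 is negative and N4 is positive. C8 is a carbonyl carbon, double-bonded to O3 and single-bonded to N2, and it carries a propyl group. C1 is triple-bonded to N4 and carries a phenyl group. The product, `CCC[c:8]1[n:2][n:4][c:1](-c2ccccc2)[o:3]1`, is a five-membered ring with no formal charge on any atom. Its ring runs from C8 through O3, C1, N4 and N2 back to C8, and O3 is the ring atom bonded to both the propyl-bearing and the phenyl-bearing carbon. C8-O3 drops to a single bond. N2-C8 rises to a double bond. C1-N4 is a triple bond in the reactant and a double bond in the product. Both levels are run on one set of geometries, from B3LYP-D3(BJ)/def2-SVP; electronic energies in the gas phase are used throughout; a reaction energy is the difference between the reactant and the product, each at its lowest located minimum. At M06-2X/def2-TZVP this step's reaction energy is -37.9 kcal/mol; at ωB97M-V/def2-TZVP it is -41.6 kcal/mol, a shift of -3.7 kcal/mol. Within the class, over 134 counted steps, the shift has a median of -3.3 kcal/mol, eight of ten from -3.6 kcal/mol to -3.1 kcal/mol; among those counted, this step lies under that span. On a further step of the class, its reaction energy at M06-2X/def2-TZVP less 3.3 kcal/mol stands for the one at ωB97M-V/def2-TZVP, allowing 0.3 kcal/mol, as far as that span reaches from the median; that margin is on the change of level alone. For this step the rule yields -37.9 kcal/mol less 3.3 kcal/mol, that is -41.2 kcal/mol, where ωB97M-V/def2-TZVP gives -41.6 kcal/mol, 0.4 kcal/mol away, outside the margin.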